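Take the reaction as drawn and look at what sits on its reacting atoms: `C[C:9](=[CH2:5])[C:3](c1ccc(Cl)cc1)=[N+:6]=[N-:4]>>C[C:9]1=[C:3](c2ccc(Cl)cc2)[N:6]=[N:4][CH2:5]1`. The step drawn here, read from left to right, is a 1,5-electrocyclisation of a vinyldiazo compound to a 3H-pyrazole. What does C3 carry? It bears the para-chlorophenyl ring, it is joined to C9, and it holds the diazo unit through N6, which has the formal positive charge, with the formal negative charge on the end atom N4. And C9? It carries a methyl group and is double-bonded to C5, a methylene end with two hydrogens. You have a chain, then, with C5 and N4 at its two ends and C9, C3 and N6 between them. Which bond must form? C5-N4 forms, and it closes the chain. C5-C9 and C3-N6 drop to single bonds, and C9-C3 rises to a double bond. What is new in `C[C:9]1=[C:3](c2ccc(Cl)cc2)[N:6]=[N:4][CH2:5]1`? You get a five-membered ring with no formal charges, a double bond between its two nitrogens, and C5 now bearing N4.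

Barriers from the reactant at its lowest located minimum, in electronic energy, in the gas phase, on geometries optimised at B3LYP-D3(BJ)/def2-SVP. Between B3LYP-D3(BJ)/def2-SVP and B3LYP-D3(BJ)/def2-TZVP this step's barrier moves by +0.3 kcal/mol: from 23.8 kcal/mol to 24.1 kcal/mol. In its class the 99 steps computed alike have a median move of +0.1 kcal/mol; the middle eight tenths reach from -0.5 kcal/mol to +0.4 kcal/mol: this step lies inside that span. A small median move, +0.1 kcal/mol: the allowance is what to mind; take the barrier at B3LYP-D3(BJ)/def2-SVP of a next step computed alike and add the median of its class; the barrier at B3LYP-D3(BJ)/def2-TZVP should lie within 0.6 kcal/mol of that: the sum lay that near in eight of ten or more of the steps counted. This step itself: 23.8 kcal/mol at B3LYP-D3(BJ)/def2-SVP against 24.1 kcal/mol at B3LYP-D3(BJ)/def2-TZVP, 0.3 kcal/mol apart; with the median added 23.9 kcal/mol, 0.2 kcal/mol apart: within the allowance. This step is itself among the 99 steps counted.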